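`C[Si](C)(C)C[C:7]1=[CH:3][N:8](C)[C:4](=[O:1])[C:2]1=O>>C[Si](C)(C)C[C:7](/[CH:3]=[N:8]/C)=[C:2]=O.[C-:4]#[O+:1]`

`CCO[C:7]1=[CH:3][N:8](C)[C:4](=[O:1])[C:2]1=O>>CCO[C:7](/[CH:3]=[N:8]/C)=[C:2]=O.[C-:4]#[O+:1]`

The two reactions shown share their class: either one, taken from left to right as drawn, is a loss of carbon monoxide from a pyrrole-2,3-dione to an imidoylketene.

The one change: C7 carries a (trimethylsilyl)methyl group in the (trimethylsilyl)methyl member, attached through its methylene carbon, and an ethoxy group in the ethoxy member, attached through its oxygen. Left-hand side, both members: one molecule, a five-membered ring of N8, C3, C7, C2 and C4, with a double bond between C7 and C3, O1 double-bonded to C4 and a further carbonyl oxygen on C2. Right-hand side, both members: two molecules, an open chain running from N8 through C3 and C7 to C2, and carbon monoxide, made up of C4 and O1. Two bonds break, N8-C4 and C4-C2, and the ring is gone. No pair of atoms has a bond here that it lacked on the left-hand side. N8-C3 rises to a double bond, C2-C7 rises to a double bond, C7-C3 drops to a single bond, and C4-O1 rises to a triple bond. The changed group stands on C7 on each side, an atom whose own bonds change. C7 is next to C2, one end of C4-C2, and belongs to neither broken bond.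

Lower means more negative or less positive, and a lower member is named only where the two differ by more than 1.0 kcal/mol; one definition serves both members: right-hand side less left-hand side, taken between the separate, relaxed molecules of the two sides; the level B3LYP-D3(BJ)/def2-SVP and electronic energy are common to the four reaction energies; the same structures, those optimised in the gas phase, are used in both media.

For the reaction energy in the gas phase the calculation returns 39.8 kcal/mol for the (trimethylsilyl)methyl member and 45.3 kcal/mol for the ethoxy member; the difference comes to 5.5 kcal/mol, and the lower value belongs to the (trimethylsilyl)methyl member.

In a conductor-like polarizable continuum model of toluene the (trimethylsilyl)methyl member shows a reaction energy of 42.1 kcal/mol, the ethoxy member one of 47.1 kcal/mol; the difference comes to 5.0 kcal/mol, and the lower value belongs to the (trimethylsilyl)methyl member.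

The difference, the ethoxy member's reaction energy less the (trimethylsilyl)methyl member's, is what a formal exchange would cost or give: the ethoxy member's reaction forwards together with the (trimethylsilyl)methyl member's backwards.

The shifts from the gas phase to the conductor-like model of toluene are +2.3 kcal/mol (the (trimethylsilyl)methyl member) and +1.8 kcal/mol (the ethoxy member); the difference between the two changes by 0.5 kcal/mol, from +5.5 kcal/mol to +5.0 kcal/mol.

From 139 reactions of this class 202 pairs were formed and counted: 0.4 kcal/mol is the median size of a difference's change, 2.3 kcal/mol that of a reaction energy's shift; in eight pairs out of ten the change is 0.8 kcal/mol or less; 150 pairs can be ranked in the gas phase, and in the conductor-like model of toluene the ranking is unchanged in 139, reversed in none and lost, as too close, in 11; this pair was itself counted.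

For a pair of the class that was not counted, the difference in the gas phase is kept as the estimate in the conductor-like model of toluene, with 0.8 kcal/mol either way covering eight cases out of ten; the lower member stays the lower in 139 of 150 pairs that can be ranked; for a single reaction energy the median shift is 2.3 kcal/mol, two times the difference's 0.4 kcal/mol or more; the accuracy of the continuum model is not what these counts test.

Carried over unchanged, this pair's difference would be off by 0.5 kcal/mol, within the 0.8 kcal/mol allowed; the (trimethylsilyl)methyl member stays the lower member, in the gas phase and in the conductor-like model of toluene.

How often such an estimate holds was counted on some computed cases of the class; for further cases it may hold less often.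

B3LYP-D3(BJ)/def2-SVP puts the gas-phase reaction energies too high: on the same geometries ωB97M-V/def2-TZVP gives +30.1 kcal/mol for the (trimethylsilyl)methyl member and +34.4 kcal/mol for the ethoxy member.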